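What exactly sits on the reacting atoms? Start with the drawing: `C=CC[N+:1](=[CH2:5])[O-:7].C/[CH:6]=[CH:2]/C(F)(F)F>>C=CC[N:1]1[CH2:5][C@@H:6](C)[C@H:2](C(F)(F)F)[O:7]1`. The dipole `C=CC[N+:1](=[CH2:5])[O-:7]` has a positive N1 bearing the allyl group, a negative O7, and a methylene end at C5. The alkene `C/[CH:6]=[CH:2]/C(F)(F)F` has a methyl group on C6 and a trifluoromethyl group on C2. The other member carries the alkene `C/[CH:6]=[CH:2]/C`, with a methyl group in that place on C2, and nothing else in the drawing differs. Two bonds form, C5-C6 and O7-C2. C5-N1 drops to a single bond, C6-C2 drops to a single bond, and a ring of five atoms closes. The varied group stands on C2, an atom of the new bond O7-C2, and next to C6, an atom of the new bond C5-C6.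

What might such a swap do, judged from the structures alone? The forecaster reasoned that the dipole would donate from its filled orbital into the empty orbital of the alkene. It reasoned that the trifluoromethyl group would lower that empty orbital and would polarise the double bond. The methyl group was thought to be a weak donor that would raise the same orbital. The forecaster judged that this electronic effect would decide the comparison. The forecaster expected the lower barrier for the trifluoromethyl member, and it guessed a size for the gap.

The setting, unless another is named: electronic energy, ωB97M-V/def2-TZVP//B3LYP-D3(BJ)/def2-SVP, the gas phase, with a barrier measured from the separated molecules. On the direction of the effect, the blind forecast that the trifluoromethyl member would have the lower barrier holds: the barrier in electronic energy above the separated molecules at ωB97M-V/def2-TZVP//B3LYP-D3(BJ)/def2-SVP in the gas phase for the trifluoromethyl member, 12.8 kcal/mol, is lower than that for the methyl member, 15.0 kcal/mol. How wide is the gap between the two members? The barrier in electronic energy above the separated molecules at ωB97M-V/def2-TZVP//B3LYP-D3(BJ)/def2-SVP in the gas phase of the trifluoromethyl member lies 2.2 kcal/mol below that of the methyl member. The blind forecast of 3.0 kcal/mol for the gap by which the trifluoromethyl member would lie below the other, both barriers taken in electronic energy above the separated molecules at ωB97M-V/def2-TZVP//B3LYP-D3(BJ)/def2-SVP in the gas phase, came out 0.8 kcal/mol too large, which counts as a hit.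

A barrier is one number; what has to be known next is how far each bond has come at the saddle point. The bond orders are of Wiberg's kind, in the IAO basis, at B3LYP-D3(BJ)/def2-SVP. Does the saddle point lie near the reactants or near the product? The transition state is early in both members. How far has O7-C2 come, with the changed group on its carbon, and how far has C5-C6 come? The two members are about the same in the mean share of their change in bond order that the two forming bonds have made, the share of its change in bond order that C5-C6 has made, the share of its change in bond order that O7-C2 has made and the synchronicity, all at the transition state.

Where does the step end for each member, once the new ring has closed? The reaction energy in electronic energy between the separate, relaxed molecules of the two sides at ωB97M-V/def2-TZVP//B3LYP-D3(BJ)/def2-SVP in the gas phase for the methyl member, -35.6 kcal/mol, and that for the trifluoromethyl member, -35.5 kcal/mol, are about the same. One check is left: does the gap between the barriers hang on the method used? The barrier in electronic energy above the separated molecules at B3LYP-D3(BJ)/def2-SVP in the gas phase for the methyl member, 9.6 kcal/mol, is higher than that for the trifluoromethyl member, 6.2 kcal/mol.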